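`C[C@@:2]12C[C@@H](Oc3ccccc3)[C@@H:5]([N:7]=[N:3]1)[N:4]=[N:6]2>>C[C:2]1=[N:3][N:7]=[CH:5][C@H](Oc2ccccc2)C1.[N:4]#[N:6]`

`C[C@@:2]12CC[C@@H:5]([N:7]=[N:3]1)[N:4]=[N:6]2>>C[C:2]1=[N:3][N:7]=[CH:5]CC1.[N:4]#[N:6]`

One class holds both reactions shown: taken from left to right as drawn, either one is a retro-Diels-Alder loss of dinitrogen from the bridged adduct of an azine and an alkene or allene.

One substituent separates the two reactions: the phenoxy member carries a phenoxy group on a ring carbon where the hydrogen member carries a hydrogen atom. The left-hand side of each reaction is a single bicyclic molecule. Its bridgehead atoms are C2, which bears a methyl group, and C5, which bears a hydrogen atom. Three two-atom bridges join them: N3 and N7, linked by a double bond; N4 and N6, linked by a double bond; and a pair of carbons. The right-hand side holds two molecules: dinitrogen, made of N4 and N6, and a six-membered ring of C2, N3, N7, C5 and the two bridge carbons. In both members, C2-N6 and N4-C5 break. C2-N3 rises to a double bond, and so does C5-N7. N7-N3 drops to a single bond, and N6-N4 rises to a triple bond. The carbon that carries the changed group is bonded to C5 and to a methylene carbon, and that methylene carbon is bonded to C2. The phenoxy group thus stands next to C5, an atom whose bonds change, on the left-hand side and on the right-hand side, where C5 is doubly bonded to N7. The hydrogen atom of the hydrogen member occupies that same position.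

The reaction energies compared are electronic ones, for the gas phase; lower means more negative or less positive, and a lower member is named only where the two differ by more than 1.0 kcal/mol; for both members the reaction energy is taken between the separate, relaxed molecules of the two sides, right-hand side less left-hand side; reactants and products keep the structures optimised at B3LYP-D3(BJ)/def2-SVP, at whichever level their energy is computed.

The phenoxy member has a reaction energy of -38.5 kcal/mol at M06-2X/def2-TZVP, the hydrogen member one of -37.3 kcal/mol: the phenoxy member is lower in reaction energy by 1.2 kcal/mol.

At ωB97M-V/def2-TZVP the reaction energy of the phenoxy member is -36.4 kcal/mol and that of the hydrogen member -35.4 kcal/mol; the two differ by 1.0 kcal/mol: too close to call.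

The hydrogen member's reaction energy less the phenoxy member's equals the energy of an exchange on paper, in which the hydrogen member's reaction runs forwards and the phenoxy member's backwards.

The phenoxy member's reaction energy shifts by +2.1 kcal/mol between M06-2X/def2-TZVP and ωB97M-V/def2-TZVP; the hydrogen member's shifts by +1.9 kcal/mol; the difference was +1.2 kcal/mol and becomes +1.0 kcal/mol: a change of 0.2 kcal/mol.

Within the class (416 counted pairs from 385 reactions), the median shift of a reaction energy is 2.0 kcal/mol in size, the median change of a difference 0.2 kcal/mol; eight in ten differences change by 0.3 kcal/mol or less; for the 201 pairs that can be ranked at M06-2X/def2-TZVP, the ranking at ωB97M-V/def2-TZVP is the same in 183, reversed in none and too close to call in 18; this pair is one of the pairs counted for the class.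

Looking ahead to the next pair of this class, estimate the difference at ωB97M-V/def2-TZVP by the one at M06-2X/def2-TZVP; eight times out of ten the two lie within 0.3 kcal/mol; the lower member stays the lower in 183 of 201 pairs that can be ranked; for a single reaction energy the median shift is 2.0 kcal/mol: at least twice a difference's 0.2 kcal/mol; whether either level is right in itself, these counts do not say.

Carried over unchanged, this pair's difference would be off by 0.2 kcal/mol, within the 0.3 kcal/mol allowed; and a ranking is possible at M06-2X/def2-TZVP (the phenoxy member lower) but not at ωB97M-V/def2-TZVP.

How often such an estimate holds was counted on some computed cases of the class; for further cases it may hold less often.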